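The bonds that have to be made and broken carry their atom labels in `COc1ccc([C:3]2=[CH:1][C@@H:7](C)[C:6](=O)[O:8][CH2:2]2)cc1>>COc1ccc([C:3](/[CH:1]=[CH:7]/C)=[CH2:2])cc1.O=[C:6]=[O:8]`. As drawn, from left to right, this step is a retro-hetero-Diels-Alder loss of carbon dioxide from a 3,6-dihydro-2-pyranone to a diene.

The two bonds that break are C7-C6 and C2-O8, both in the ring of the reactant. No bond is drawn between atoms that were unconnected in the reactant: the other four changes are changes of order among atoms already joined.

The reactant is a six-membered lactone. Read round its ring, O8 is joined to the carbonyl carbon C6 and to the methylene carbon C2. C2 is joined to C3, C3 is joined by a double bond to C1, C1 is joined to C7, and C7 is joined to C6. C3 bears a para-methoxyphenyl group and no hydrogen. C1 bears one hydrogen. C7 is a stereocentre with a methyl group and one hydrogen. C6 bears its exocyclic carbonyl oxygen besides O8, and C2 bears two hydrogens. Every hydrogen stays on the atom that bears it in the reactant, and the aryl ring and its methoxy group take no part in the bond changes.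

O8-C6 rises to a double bond, and C6 with its two oxygens makes up the carbon dioxide. C7-C1 rises to a double bond, C3-C2 rises to a double bond, and C1-C3 drops to a single bond. The new diene has a terminal methylene at C2, the aryl group on C3, and the methyl group on C7, which is no longer a stereocentre. Its C7-C1 double bond is drawn trans.

In this class one molecule passes through the saddle point; level, geometries and harmonic frequencies: B3LYP-D3(BJ)/def2-SVP, gas phase; both barriers count from the reactant at its lowest located minimum. The energy that vibrations keep at absolute zero, the zero-point energy, differs between starting point and saddle point: that difference is added. In electronic energy 39.5 kcal/mol, with zero-point energy 36.7 kcal/mol: this reaction's correction comes to -2.8 kcal/mol. In the 491 reactions counted for this class the median correction is -2.5 kcal/mol, four in five from -2.8 kcal/mol to -2.1 kcal/mol. What to try on a further reaction of the class: take off 2.5 kcal/mol, allow a margin of 0.4 kcal/mol; at least four cases in five stayed inside that. For this reaction the median correction gives 37.0 kcal/mol, the computed barrier 36.7 kcal/mol: a gap of 0.3 kcal/mol, inside the margin.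

How often such an estimate holds was counted on some computed cases of the class; for further cases it may hold less often.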